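What sits on the reacting atoms in `C[Si:7](C)(C)[C@H:9]1[CH:4]=[CH:1][CH:6]=[C:8]1[N+](=O)[O-]>>C[Si:7](C)(C)[C@@:8]1([N+](=O)[O-])[CH:9]=[CH:4][CH:1]=[CH:6]1`? The reactant is a five-membered carbon ring. C9 is its one saturated carbon, and it carries one hydrogen and a trimethylsilyl group, attached through Si7. C8 is bonded directly to C9 and belongs to a double bond of the ring. It carries the nitro group, attached through nitrogen. The silicon group and the nitro group therefore stand on adjacent ring atoms.

Where are the double bonds as drawn? The reactant has them between C1 and C4 and between C6 and C8. C9 closes the ring, with one single bond to C4 and one to C8.

What has happened on the product side? C8 now carries both the trimethylsilyl group and the nitro group, and it is the saturated ring carbon. C9 keeps its hydrogen and has become part of a double bond. The silicon group has thus travelled one atom along the ring, from C9 to C8.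

What holds silicon in each structure? Silicon has four bonds on each side: three to methyl carbons and one to a ring carbon. That ring carbon is C9 in the reactant and C8 in the product.

Must the double bonds shift as well? Yes. The product has them between C4 and C9 and between C1 and C6, and the ring remains five-membered.

Does anything else change? As drawn, the nitro group stays on C8 and the three methyl groups stay on silicon. Each ring hydrogen stays on its carbon.

How high is the saddle point between these two structures?

Energies are electronic, at B3LYP-D3(BJ)/def2-SVP; the barrier is counted from the minimum at the reactant end of the path; each number in a solvent rests on single points at the gas-phase geometries and is set against the gas phase; 0.5 kcal/mol or less counts as about the same.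

For the passage of Si7 from C9 to C8, the calculation gives a barrier of 15.8 kcal/mol in the gas phase.

In acetonitrile the conductor-like model raises the barrier by 0.5 kcal/mol and SMD raises it by 0.4 kcal/mol: both count as about the same as in the gas phase.

In toluene the conductor-like model raises the barrier by 0.3 kcal/mol and SMD raises it by 0.3 kcal/mol: both count as about the same as in the gas phase.

In the conductor-like model the barrier comes out about the same in acetonitrile and in toluene: 0.2 kcal/mol apart.

By charge is meant the IAO charge.

The labelled atoms are, as drawn, Si7 and the five ring carbons C9, C4, C1, C6 and C8: at them Si7-C8 forms, Si7-C9 breaks, C9-C4 rises to a double bond, C6-C1 rises to a double bond, C8-C6 drops to a single bond and C1-C4 drops to a single bond.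

The labelled atoms bear about as much charge, whatever its sign, at the transition state as at the reactant end of the path.

In every 100 steps computed alike whose labelled atoms bear about as much charge, signs aside, at the transition state, acetonitrile in the conductor-like model lowers the barrier in 51, raises it in 16 and leaves it about the same in 33: this step belongs to the 33 with about the same barrier; in SMD acetonitrile leaves this step's barrier about the same.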